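The groups around the reacting atoms can be read straight off the drawing: `[BH3-:9][NH3+:4].COC[C:3](C)=[O:2]>>[BH2:9][NH2:4].COC[C@@H:3](C)[OH:2]`. On the left, N4 carries three hydrogens and a formal plus charge, B9 carries three hydrogens and a formal minus charge, and these two atoms are joined to each other. H4 is one of the hydrogens on N4, and H9 is one of the hydrogens on B9. In the ketone, C3 holds a double bond to O2, a methyl group and a methylene group, and that methylene group carries a methoxy group. The carbonyl carbon therefore has two carbon neighbours and no hydrogen. The ether oxygen sits one carbon away from C3, and its two bonds appear unchanged on both sides of the drawing.

Now read across the arrow. Where does H9 go? It leaves B9 and ends on C3, so B9-H9 breaks and H9-C3 forms. Where does H4 go? It leaves N4 and ends on O2, so H4-N4 breaks and H4-O2 forms. C3-O2 drops to a single bond, and the ketone has become a secondary alcohol. C3 now holds four different groups: the former H9, the hydroxyl group, the methyl group and the methoxymethyl group. The alcohol is drawn as one of its two mirror forms. On the other product, N4 and B9 stay joined, each with two hydrogens and neither with a formal charge.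

Counting neighbours makes the exchange plain. B9 and N4 each go from four bonded neighbours to three, C3 goes from three to four, and O2 goes from one to two. Two bonds form and two break in this one step, and all four involve H4 or H9. Both hydrogens start on neighbouring atoms and end on neighbouring atoms. How high is the barrier to this exchange?

Energies are electronic, at B3LYP-D3(BJ)/def2-SVP; the barrier is counted from the complex of the two partners; each number in a solvent rests on single points at the gas-phase geometries and is set against the gas phase; 0.5 kcal/mol or less counts as about the same. The calculation finds a barrier of 13.6 kcal/mol in the gas phase for the passage of H4 to O2 and H9 to C3. For acetonitrile, the conductor-like model raises the barrier by 3.5 kcal/mol; SMD raises it by 5.1 kcal/mol. For toluene, the conductor-like model raises the barrier by 2.0 kcal/mol; SMD raises it by 2.5 kcal/mol. In the conductor-like model the barrier comes out 1.5 kcal/mol higher in acetonitrile than in toluene. Charges are IAO charges. The named atoms are H4 on N4, H9 on B9, and C3 and O2 of the carbonyl group; H4-N4 and B9-H9 break, H4-O2 and H9-C3 form, and C3-O2 drops to a single bond. At the transition state the named atoms bear about as much charge, signs aside, as at the reactant end of the path. Take 100 steps computed alike whose named atoms bear about as much charge, signs aside, at the transition state: acetonitrile in the conductor-like model lowers the barrier in 51 of them, leaves it about the same in 33 and raises it in 16; this step is among the 16 with the higher barrier; in SMD acetonitrile raises this step's barrier.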